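Look at this reaction with me: `C[C:8](C)=[C:5]=O.O=[C:9]=[CH:7]C(F)(F)F>>C[C:8]1(C)[C:5](=O)[C@@H:7](C(F)(F)F)[C:9]1=O`. The forecaster thought first about which end would give electrons and which end would take them. The step drawn here, read from left to right, is a [2+2] cycloaddition of two ketenes to a cyclobutane-1,3-dione. Partner A is `C[C:8](C)=[C:5]=O`, which bears C5 and C8, and partner B is `O=[C:9]=[CH:7]C(F)(F)F`, which bears C7 and C9.

Read the labels with me before anything else. In partner A, C8 carries two methyl groups and is doubly bonded to C5, and C5 is doubly bonded to its oxygen. In partner B, C7 carries a hydrogen and the trifluoromethyl group and is doubly bonded to C9, and C9 holds the second oxygen. What do you find on the right of the arrow? You find a four-membered ring with two ketone groups. Its ring atoms are C8, C5, C7 and C9. Two bonds form, C8-C9 and C5-C7, and each joins one partner to the other. C8-C5 and C7-C9 drop to single bonds.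

Now put yourself in the forecaster's place, with no number in hand. The forecaster reasoned that one partner should attack through its terminal carbon. It reasoned that the other partner should receive that attack at its central carbonyl carbon. The two methyl groups were expected to make C8 the better nucleophilic end. The forecaster thought the trifluoromethyl group on C7 would make C9 the better electrophile. The forecaster concluded that C8-C9 should form first. It expected C5-C7 to stay far behind, since it would join a deactivated C7 to a less electrophilic C5. The forecaster guessed one length for C8-C9 and a longer one for C5-C7.

What about the height of the climb? The forecaster reasoned that the good polar match between the partners should ease it. It guessed a figure for that barrier, counted from the preformed complex. And the look of the transition state? The forecaster concluded that one bond largely formed and the other still long would make a central transition state.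

Now turn to the computed saddle point. It has a single imaginary frequency of 258i cm-1, and the path runs in one stage.

How long is the bond between C8 and C9 there? The optimised structure has a C8-C9 distance of 1.69 Å at the transition state. The forecast of 1.90 Å for C8-C9 was 0.21 Å too long.

And the other new bond? The same structure has a C5-C7 distance of 2.55 Å. The forecast of 2.70 Å for C5-C7 was 0.15 Å too long, which counts as a hit.

For comparison, the finished ring has a C8-C9 distance of 1.54 Å at the product end of the path and a C5-C7 distance of 1.56 Å.

How far has each bond come? For that you need bond orders: bond orders are Wiberg bond orders in the IAO basis and charges are IAO charges, at B3LYP-D3(BJ)/def2-SVP. The two new bonds show a bond order of 0.70 for C8-C9 at the transition state and a bond order of 0.16 for C5-C7. The two old bonds stand at a bond order of 1.16 for C8-C5 and a bond order of 1.39 for C7-C9. Which bond is in front? At the transition state, C8-C9 is further along than C5-C7, and along the path C8-C9 changes before C5-C7. In numbers, C8-C9 stands at 75% of its change in bond order at the transition state, and C5-C7 stands at 17% of its change in bond order. On average the two forming bonds stand at 46% of their change in bond order, and the calculation has a synchronicity of 0.37 at the transition state. The blind forecast that the transition state would be central holds: this is a central transition state.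

What does the imaginary mode move? C8-C9 makes up 27% of the stretching of the two forming bonds in the imaginary mode, and C5-C7 makes up 73% of the stretching of the two forming bonds in the imaginary mode.

Where does the charge travel? Partner A has given up 0.48 e of charge at the transition state, and partner B has taken up 0.48 e of charge at the transition state. Follow the atoms of the new bond between C8 and C9. You start with -0.17 e on C8 at the reactant end of the path and arrive at -0.07 e on C8 at the transition state. Across the gap you start with 0.46 e on C9 at the reactant end of the path and arrive at 0.32 e on C9 at the transition state.

Now the energies, and you need their convention: the level is ωB97M-V/def2-TZVP//B3LYP-D3(BJ)/def2-SVP in the gas phase and the energies are given in electronic energy, unless something else is named; a barrier is counted from the complex of the two partners. Take the balance of the whole step, where the calculation arrives at a reaction energy in electronic energy between the minima at the two ends of the path at ωB97M-V/def2-TZVP//B3LYP-D3(BJ)/def2-SVP in the gas phase that comes to -24.7 kcal/mol. And the climb to the saddle point? With the saddle point and the minima on both sides kept as optimised at B3LYP-D3(BJ)/def2-SVP, the barrier in electronic energy above the complex of the two partners in the gas phase comes to 15.7 kcal/mol at B3LYP-D3(BJ)/def2-SVP, 17.6 kcal/mol at B3LYP/6-31G(d), 16.3 kcal/mol at M06-2X/6-311+G(d,p), 15.5 kcal/mol at ωB97X-D/6-311+G(d,p) and 16.3 kcal/mol at ωB97M-V/def2-TZVP. The blind forecast of 24.0 kcal/mol for the barrier in electronic energy above the complex of the two partners at ωB97M-V/def2-TZVP//B3LYP-D3(BJ)/def2-SVP in the gas phase was 7.7 kcal/mol too high.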